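`CO[c:1]1[cH:3][cH:8]oc(=O)[cH:9]1.C[C:7]#[C:5]C(F)(F)F>>CO[C:1]1=[CH:3][C@H:8]2OC(=O)[C@@H:9]1[C:5](C(F)(F)F)=[C:7]2C`

`CO[c:1]1[cH:3][cH:8]oc(=O)[cH:9]1.CS[C:5]#[C:7]C>>CO[C:1]1=[CH:3][C@H:8]2OC(=O)[C@@H:9]1[C:5](SC)=[C:7]2C`

The two reactions drawn here belong to one class: read from left to right, each is a Diels-Alder reaction of a 2-pyrone with an alkyne.

The trifluoromethyl member and the methylthio member start from the same pyrone, a six-membered ring of five carbons and one oxygen, with a carbonyl group beside the ring oxygen and a methoxy group on C1. C8 is bonded to the ring oxygen and C9 to the carbonyl carbon. The four carbons C9, C1, C3 and C8 make up the diene. The partner in each member is an alkyne with a methyl group on C7. In both members, two bonds form, C9-C5 and C8-C7, and no bond breaks. In the same step, C5-C7 goes from a triple to a double bond, C9-C1 and C3-C8 drop to single bonds, and C1-C3 rises to a double bond. The one group that is changed stands on C5: a trifluoromethyl group, bound through its carbon, in the trifluoromethyl member, and a methylthio group, bound through its sulfur, in the methylthio member. That atom is one of the two alkyne carbons that gain a new bond. Each product is a bridged bicycle with C8 and C9 as bridgeheads, joined by three two-atom bridges: the ring oxygen with the carbonyl carbon, forming a cyclic ester; C3 with C1, which keeps the methoxy group; and C7 with C5, which keep the methyl group and the changed group.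

The numbers compared are electronic energies at B3LYP-D3(BJ)/def2-SVP; a barrier means, for both members, the height above the separated molecules; each structure is the one optimised in the gas phase, and the solvent model is laid on it by a single point; no lower barrier is named where the two lie within 1.0 kcal/mol.

The barriers in the gas phase are 19.7 kcal/mol for the trifluoromethyl member and 22.1 kcal/mol for the methylthio member; between the two lies a gap of 2.4 kcal/mol, the trifluoromethyl member being the lower.

In a conductor-like polarizable continuum model of toluene one finds a barrier of 20.5 kcal/mol for the trifluoromethyl member and of 23.3 kcal/mol for the methylthio member: the trifluoromethyl member has the lower one, by 2.8 kcal/mol.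

From the gas phase to the conductor-like model of toluene the trifluoromethyl member's barrier moves by +0.8 kcal/mol and the methylthio member's by +1.2 kcal/mol; with its sign, as the methylthio member's barrier less the trifluoromethyl member's, the gap reads +2.4 kcal/mol and then +2.8 kcal/mol: a move of 0.4 kcal/mol.

Across 533 counted pairs of 315 reactions in this class, a gap moves by 0.2 kcal/mol in the median where a barrier moves by 0.7 kcal/mol (sizes alone), and by 0.5 kcal/mol or less in eight pairs of ten; the order that is called in the gas phase, in 344 pairs, stands in the conductor-like model of toluene in 320, is turned round in none and is too close to call in 24; this pair is among those counted.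

For a further pair of this class, the gap in the gas phase stands for the gap in the conductor-like model of toluene, give or take 0.5 kcal/mol in eight cases of ten; a barrier by itself moves by 0.7 kcal/mol in the median, at least twice as far as a gap (0.2 kcal/mol); how true the continuum model is lies outside these numbers.

This pair's gap moves by 0.4 kcal/mol, within the 0.5 kcal/mol that eight of ten keep; and the order stands: the lower barrier is the trifluoromethyl member's in the gas phase and in the conductor-like model of toluene.

How often such an estimate holds was counted on some computed cases of the class; for further cases it may hold less often.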